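Two bonds change in `O(c1cc2nc(n(C)c2cc1)Nc1cc(c(Cl)cc1)C(F)(F)F)c1nc[n:5]c2n(ncc21)C(C)C.[CH3:7][Cl:2]>>c1c2n(C)c(nc2cc(c1)Oc1c2cnn(c2[n+:5](cn1)[CH3:7])C(C)C)Nc1ccc(Cl)c(c1)C(F)(F)F.[Cl-:2]`: N5-C7 forms and C7-Cl2 breaks. The change drawn is a halide displacement at carbon by the ring nitrogen of a pyridine-type heteroarene.

I read the two sides. In the reactants N5 carries no formal charge, and C7 bears three hydrogens and Cl2. In the product N5 carries a positive formal charge and C7 is a methyl group on it. Cl2 is a chloride anion. The substrate has a six-membered ring fused to a five-membered ring. Two neutral molecules stand on the left, a cation and an anion on the right.

I have one saddle point to deal with. How high is it? Which kind of energy do I quote? From what do I count?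

I need one setting now, and I commit to it: barriers start from the separate molecules, in gas-phase electronic energy, if nothing else is said. Behind both energies and geometries stands OrbMol v2, a neural network potential. This step carries a 35.6 kcal/mol barrier above the separated molecules, in electronic energy. A single initial conformer underlies the barrier.

I go to free energy next. The treatment of low modes after Grimme gives each vibration an entropy between that of a harmonic oscillator and that of a free rotor, the softer the vibration the closer to the rotor, while zero-point energy and enthalpy stay harmonic. The barrier from the isolated molecules rises by 12.8 kcal/mol when free energy (298 K, 1 atm, low modes treated after Grimme) is used instead of electronic energy. I note a 48.4 kcal/mol barrier above the separated molecules, in free energy.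

Now the zero. The two molecules apart give one zero, and the pair they form gives another. The electronic barrier is 4.0 kcal/mol higher from the complex of the two partners than from the isolated molecules. I write down a 39.6 kcal/mol barrier above the complex of the two partners, in electronic energy. For this same saddle point I also write down a 42.1 kcal/mol barrier above the complex of both partners, in free energy. The potential was trained to match ωB97M-V with def2-TZVPD.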